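`C/[C:6](O)=[C:2](\N)[C:4](N)=[O:1]`

The bonds to be made and altered are C6-O1, C2-C6, C4-C2 and C4-O1 in `C/[C:6](O)=[C:2](\N)[C:4](N)=[O:1]>>C[C@@:6]1(O)[O:1][C:4](N)=[C:2]1N`. The bonds that change in this step: a carbon-oxygen bond forms, a carbon-carbon single bond becomes a double bond, a carbon-carbon double bond becomes a single bond and a carbon-oxygen double bond becomes a single bond; the members of its class, steps that start from one molecule, drawn from a public data set and recomputed here, share this pattern. For the class it counts which bonds change and which of them share an atom, nothing else in the molecule; no member has more than 9 non-hydrogen atoms. The reactant is an open chain. C4 is a primary amide carbon: it bears an amino group, holds O1 by a double bond and is joined by a single bond to C2. C2 bears a second amino group and is doubly bonded to C6, and C6 bears a hydroxyl group and a methyl group. The C2-C6 double bond with its hydroxyl group is an enol unit. The four reacting atoms lie in the sequence O1, C4, C2, C6, with a double bond at each end and a single bond in the middle. The new bond C6-O1 joins the two ends of this sequence. C2-C6 drops to a single bond, C4-C2 rises to a double bond, and C4-O1 drops to a single bond. At the saddle point the reacting atoms form a ring of four atoms. The product is a four-membered ring of one oxygen and three carbons, with C4-C2 as its double bond. C6 is now a saturated stereocentre, bearing the methyl and hydroxyl groups beside the ring oxygen O1, and each carbon of the ring double bond bears an amino group. Barriers from the minimum at the reactant end of the path, in electronic energy, in the gas phase, on geometries optimised at B3LYP-D3(BJ)/def2-SVP. Between M06-2X/def2-TZVP and ωB97M-V/def2-TZVP this step's barrier moves by -2.9 kcal/mol: from 57.8 kcal/mol to 54.9 kcal/mol. For that change the class's median is -2.5 kcal/mol over 123 steps computed alike; eight of ten lie between -3.0 kcal/mol and -2.0 kcal/mol; this step lies inside that span. Take the barrier at M06-2X/def2-TZVP of a next step computed alike and add the median of its class; the barrier at ωB97M-V/def2-TZVP should lie within 0.5 kcal/mol of that: in the class itself that held for eight of ten or more of the steps. Left as it stands, this step's 57.8 kcal/mol at M06-2X/def2-TZVP lies 2.9 kcal/mol from its barrier at ωB97M-V/def2-TZVP; adding the median gives 55.3 kcal/mol and leaves 0.4 kcal/mol: within the allowance. This step is one of the 123 steps counted.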